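`[CH:4]#[N+:9][CH2-:5].N#Cc1cccc([C:7]#[CH:3])c1`

The bonds to be made are C4-C3 and C5-C7, and the reaction as drawn places their atoms on two separate molecules: `[CH:4]#[N+:9][CH2-:5].N#Cc1cccc([C:7]#[CH:3])c1>>N#Cc1cccc([C:7]2=[CH:3][CH:4]=[N:9][CH2:5]2)c1`. The step drawn here, read from left to right, is a 1,3-dipolar cycloaddition of a nitrile ylide to an alkyne. The ylide, `[CH:4]#[N+:9][CH2-:5]`, is a chain of three heavy atoms. Its nitrogen, N9, carries the positive formal charge and stands between two carbons. C4 bears one hydrogen and is joined to N9 by a triple bond; C5 is a methylene end with the negative formal charge, joined to N9 by a single bond. The alkyne, `[CH:3]#[C:7]c1cccc(C#N)c1`, is terminal: C3 bears one hydrogen, and C7 bears a benzene ring, which carries a cyano group meta to the alkyne. The C3-C7 triple bond becomes a double bond, and the triple bond between C4 and N9 becomes a double bond as well. The product is a five-membered ring of C7, C3, C4, N9 and C5 with no formal charge: C3 and C4 each bear one hydrogen, C5 is a methylene between N9 and C7, and C7 bears the benzene ring. One level throughout, B3LYP-D3(BJ)/def2-SVP, geometries and harmonic frequencies included; 298.15 K, ideal gases at 1 atm each; in this class two molecules meet at the saddle point; each barrier is taken from the separated molecules. From electronic to Gibbs free energy a barrier adds three changes: zero-point energy, thermal enthalpy, and entropy times minus the temperature. For this step the calculation gives 4.6 kcal/mol in electronic energy and 16.5 kcal/mol in free energy: its correction is +11.9 kcal/mol. By itself the entropy term is +11.3 kcal/mol: two molecules that moved freely are one unit at the saddle point, and that motion is now vibration. The class is counted over 167 steps: their median correction is +12.6 kcal/mol, and four in five of them fall between +11.6 kcal/mol and +13.7 kcal/mol; the step told here lies inside that range. An estimate for a further step of the class: its electronic barrier and 12.6 kcal/mol on top, give or take 1.1 kcal/mol; at least four counted steps in five bear that out. Tried on this step: 4.6 kcal/mol and 12.6 kcal/mol add up to 17.2 kcal/mol; the calculation gives 16.5 kcal/mol: 0.7 kcal/mol off, inside the margin.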